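I begin with what the forecaster could see. It saw two reactants, `[H]/N=[C:7](\N)[CH3:9]` and `N[OH:1]`, and two products, `[CH4:9]` and `[H]/N=[C:7](\N)[O:1]N`. It was told which bonds change. It saw nothing of the calculation.

I read the drawings myself. C7 carries the methyl carbon C9, an imine nitrogen and an amino group. O1 carries H1 and a nitrogen. In the products the former H1 sits on C9, and O1 sits on C7. So C9-H1 forms and C7-O1 forms. O1-H1 breaks and C9-C7 breaks. The four reacting atoms, C7, C9, H1 and O1, close a ring of four at the transition state.

Now the forecaster's reasoning on the barrier. The forecaster reasoned that cutting an unactivated carbon-carbon single bond through a four-membered ring should cost a great deal. It thought the methyl group would be a very poor leaving group. It reasoned that the methyl carbon would have to take up H1 through an orbital still engaged in bonding to C7. The forecaster thought the two nitrogen substituents on C7 could support positive charge there, and it thought the nitrogen next to O1 could make the oxygen a better nucleophile. It expected these aids to leave the basic penalty of the four-centre arrangement in place.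

Next its geometry. The forecaster pictured O1 as largely bound to C7 at the transition state. It expected C7-O1 to be only moderately stretched beyond a normal single bond. The forecaster assumed H1 would lie between O1 and C9. It reasoned that a developing methyl carbanion would be strongly basic, so H1 should need little distance from oxygen. It expected O1-H1 to be stretched but not broken.

Then the look of the transition state. The forecaster expected an advanced carbon-oxygen bond, a proton about in the middle and a reaction energy near balance. It concluded that the transition state should be central.

I turn to the calculation.

The energies are electronic energies at B3LYP-D3/TZVP in the gas phase, each side as the set optimised it, each molecule on its own: the energies and the saddle point come from the RGD1 data set, which assigned the saddle point to this reaction with a trained classifier and reports no path followed from it at a DFT level. Ours are the bond orders (Wiberg, IAO basis) and the IAO charges, at B3LYP-D3(BJ)/def2-SVP on the set's geometries.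

I take the geometry before anything else. How close is O1 to C7? The optimised saddle point has C7-O1 measuring 2.37 Å at the transition state. On this distance, the forecast of 1.55 Å for C7-O1 came out 0.82 Å too short. Its bond order goes with it: I note a bond order of 0.15 for C7-O1.

Where does H1 sit? On the oxygen side the structure shows O1-H1 measuring 1.25 Å. The forecast of 1.20 Å for O1-H1 came out 0.05 Å too short, which counts as a hit. On the carbon side I find C9-H1 measuring 1.39 Å. The breaking carbon-carbon bond completes the ring, with C9-C7 measuring 2.32 Å.

How much has each bond changed? For the two bonds at C7: C9-C7 has made 77% of its change in bond order, and C7-O1 has made 15% of its change in bond order. I commit to that contrast: at the transition state, C9-C7 is further along than C7-O1. For the two bonds at H1: O1-H1 has made 55% of its change in bond order at the transition state, and C9-H1 has made 46% of its change in bond order. Over the whole ring, on average the four forming and breaking bonds stand at 48% of their change in bond order. As to the character of the saddle point, the blind forecast that the transition state would be central holds: the saddle point is central.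

The energies remain. The two sides differ by a 1.8 kcal/mol reaction energy. The back reaction faces a 74.2 kcal/mol reverse barrier above the separate products. In the forward direction the calculation gives a barrier above the separate reactants that comes to 76.0 kcal/mol. For that height, the blind forecast of 78.0 kcal/mol for the barrier came out 2.0 kcal/mol too high, which counts as a hit.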